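Methoxy, hydroxy and methyl groups flank the ring-to-ring single bond in `c1n[n:3]([c:5](-[c:1]2[c:7](O)c(C(=O)c3cc(C(F)(F)F)ccc3)c(c[c:8]2[O:2]C)OC)[cH:6]1)C`, compound P, where the moving part is C1-C5, and in `[cH:13]1[c:18](-[c:14]2[c:17](c3c(O)ccc(c3c[c:11]2[CH3:15])O)[O:10]C)[c:9](c2cc(cc(OC)c2c1O)C)[OH:16]`, compound Q, where the moving part is C18-C14. The step, each time, is a biaryl-type turn through the plane. Each axis has the same set of neighbours: a methyl group, a methoxy group, a hydroxy group and a hydrogen. The frames differ. C1-C5 joins a benzene ring to a pyrazole ring; the benzene ring also carries a second methoxy group and a benzoyl group whose own ring holds a trifluoromethyl group. C18-C14 instead joins two naphthalene units, and each unit carries one methyl group, one methoxy group and a pair of hydroxy groups. The origin of both energies and geometries is a neural network potential, OrbMol v2. Next to the axis of compound P, N3 bears a methyl group, C6 bears a hydrogen, C8 bears a methoxy group and C7 bears a hydroxy group. The methyl group and the hydrogen share the pyrazole ring here, and the methoxy and hydroxy groups share the benzene ring, with the methyl group on a ring nitrogen. Around C18-C14 of compound Q, C11 bears a methyl group, C17 bears a methoxy group, C9 bears a hydroxy group and C13 bears a hydrogen. Here the methyl group shares a naphthalene unit with the methoxy group, and the hydroxy group shares the other unit with the hydrogen, with the methyl group on a ring carbon.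

Going through the plane brings C8 of compound P past C6 and C7 past N3. The twist of one ring against the other of compound P is about 60° in the form it leaves, 1° at the transition state and about 65° in the form it reaches. On the edge where C8 of compound P faces C6, the closest contact at the transition state is O2···H6 at 2.04 Å. O2 is the methoxy oxygen on C8, and H6 is the ring hydrogen on C6. Numbers mean gas-phase electronic energy, counted from the starting minimum. The path runs over a climb of 14.9 kcal/mol to the saddle point for compound P. One starting conformer of each molecule was followed. End minus start of compound P is 0.2 kcal/mol, too little to call one the lower. The potential aims to copy ωB97M-V/def2-TZVPD.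

At the transition state C9 of compound Q faces C17 and C13 faces C11. The twist of one ring against the other of compound Q moves from about 70° through 4° at the saddle point to about 60°. On the edge where C9 of compound Q faces C17, the closest contact at the saddle point is H16···O10 at 1.57 Å. H16···O10 of compound Q is 3.7 Å in the form it leaves, 1.6 Å at the saddle point and 2.0 Å in the form it reaches. O16 belongs to the hydroxy group on C9, with H16 as its hydrogen, and O10 is the methoxy oxygen on C17. C9-O16 of compound Q turns as well on the way. At the saddle point, where C13 of compound Q meets C11, H13···H15 is down to 1.85 Å. H13 sits on C13, and H15 belongs to the methyl group on C11. The angle C9-C18-C14 of compound Q moves from 120° through 129° at the saddle point to 122°. At the saddle point C18-C14 of compound Q comes to 1.51 Å; it is 1.49 Å in the form it leaves and 1.49 Å in the form it reaches. The path then crosses a saddle point 24.7 kcal/mol above the start for compound Q. Each molecule has a single computed transition state here, and more may exist. The end minus the start of compound Q comes to 0.2 kcal/mol, and the two count as level. The barrier of compound Q is 9.8 kcal/mol higher than that of compound P. Side by side stand a benzene ring with a pyrazole ring and a naphthalene unit with a naphthalene unit, each frame with its own further substituents. These are different molecules, so a gap in barrier need not come from the axis alone.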